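A: The forecaster saw the drawn structures and the bonds that change, and it saw no number of the calculation. The step as drawn is `[C:8](=O)(C[C@@H](C#CC)c1ccc(Oc2nccc3ccccc32)cc1)[O-:1].c1cc(ccc1F)[CH2:2][Br:5]>>c1(Oc2ccc([C@H](C#CC)C[C:8](=O)[O:1][CH2:2]c3ccc(cc3)F)cc2)nccc2c1cccc2.[Br-:5]`.

B: What can anyone read off that?

A: The substrate carries a carboxylate with its negative charge on O1, and C8 is the carbon of that group. The fluorobenzyl bromide has a methylene carbon, C2, bonded to Br5 and to the fluorinated ring. O1-C2 forms and C2-Br5 breaks, which gives the ester and bromide.

In kind, the step is a halide displacement at carbon by a carboxylate.

B: What did the forecaster make of the barrier?

A: The forecaster pictured O1 attacking C2 from the side opposite bromine in a single step. The forecaster reasoned that a delocalised carboxylate would be a fairly weak nucleophile and would raise the barrier. It expected bromide to be a good leaving group. The forecaster thought that the benzylic ring should help at the saddle point. It expected the para fluorine to have only a small effect. The forecaster weighed these points and guessed a value for the barrier.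

B: And the lengths of the two bonds?

A: The forecaster reasoned that the strong new ester bond should make the step exothermic. It inferred a somewhat early transition state. The forecaster expected C2-Br5 to be stretched there, and it expected O1-C2 to be long compared with its final value. It guessed a length for each.

B: Where do the values come from?

A: Behind energies and geometries stands the neural network potential OrbMol v2. Values are gas-phase electronic energy, measured from the partners' complex, save where noted.

B: How high is the step?

A: The calculation arrives at a barrier that comes to 14.0 kcal/mol. The blind forecast of 12.0 kcal/mol for the barrier lay 2.0 kcal/mol too low. The path began from one starting conformer.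

B: What do the bonds and the charges look like at the transition state?

A: Charges and Wiberg bond orders were computed with GFN2-xTB. The computed structure has an O1-C2 bond order of 0.28 at the transition state and a C2-Br5 bond order of 0.51, along with a C8-O1 bond order of 1.40. On charge, the substrate has given up charge at the saddle point, and the fluorobenzyl bromide has taken up charge at the saddle point.

B: Now the lengths. What about the bond to bromine?

A: The geometries give a C2-Br5 length of 1.98 Å in the path's first minimum and C2-Br5 at 2.44 Å in the transition structure. The forecast of 2.36 Å for C2-Br5 was 0.08 Å too short.

B: And the bond to oxygen?

A: Here the optimised structures have O1-C2 of length 2.09 Å in the transition structure and O1-C2 at 1.44 Å at the product end of the path. The blind guess of 2.02 Å for O1-C2 at the saddle was 0.07 Å too short. The potential stands in for ωB97M-V with def2-TZVPD.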